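`Clc1cccc([C@@H:7]([CH3:8])[O:6][CH:9]=[O:4])c1`

Bonds to make and break, by their labels: H8-O4, H8-C8 and C7-O6, all in `Clc1cccc([C@@H:7]([CH3:8])[O:6][CH:9]=[O:4])c1>>Clc1cccc([CH:7]=[CH2:8])c1.[O:6]=[CH:9][OH:4]`. As drawn, from left to right, this step is an ester pyrolysis (syn elimination of an acid from a carboxylic or carbonic ester).

H8-O4 is the one bond that forms; H8-C8 and C7-O6 are the two that break. The reactant is the formate ester of a secondary benzylic alcohol. C7 is its stereocentre: it bears one hydrogen, the methyl carbon C8, the ester oxygen O6 and a benzene ring. That ring carries a chlorine meta to the carbon bearing C7. H8 is one of the three hydrogens on C8. O6 links C7 to the formyl carbon C9, and C9 bears one hydrogen of its own and the carbonyl oxygen O4. So H8 starts on C8 and ends on O4, and as drawn these two atoms are joined through C7, O6 and C9. At the saddle point the reacting atoms form a ring of six atoms: H8, C8, C7, O6, C9 and O4.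

One molecule gives two. C8-C7 rises to a double bond, which makes a vinyl group on the benzene ring, with C7 bearing one hydrogen and C8 two; the stereocentre at C7 is gone. O6-C9 rises to a double bond and C9-O4 drops to a single bond, which makes formic acid: O6 is now its carbonyl oxygen, and O4 its hydroxyl oxygen bearing H8. The ring and its chlorine appear on the product side as they stand in the reactant.

Counted from the reactant at its lowest located minimum: electronic energies, gas phase, geometries from B3LYP-D3(BJ)/def2-SVP throughout. This step's barrier is 43.7 kcal/mol at B3LYP-D3(BJ)/def2-SVP and 42.3 kcal/mol at B3LYP-D3(BJ)/def2-TZVP: it moves by -1.4 kcal/mol. Among the 151 steps of its class computed alike the median move is -1.1 kcal/mol; between -1.7 kcal/mol and 0.0 kcal/mol lie eight of ten: this step lies inside that span. The barrier at B3LYP-D3(BJ)/def2-SVP with the class's median added came within 1.1 kcal/mol of the barrier at B3LYP-D3(BJ)/def2-TZVP in eight of ten or more of these steps: allow for as much on a next step of the class. For this step the sum is 42.6 kcal/mol and the barrier at B3LYP-D3(BJ)/def2-TZVP 42.3 kcal/mol: 0.3 kcal/mol apart, within the allowance; taken as it is, the barrier at B3LYP-D3(BJ)/def2-SVP misses that at B3LYP-D3(BJ)/def2-TZVP by 1.4 kcal/mol; this step is itself among the 151 steps counted. On the same geometries the more reliable ωB97M-V/def2-TZVP gives this step a barrier of 50.1 kcal/mol.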